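`COC(=O)Cc1cc[n:1][c:3]([N:4]=[N+:5]=[N-:6])c1`

Study notes on this one. What is drawn: an azide chain, N4, N5 and N6, sits on C3, and C3 is the pyridine carbon right beside the ring nitrogen N1. A methylene carrying the methyl ester stands on the ring carbon para to N1.

The step as drawn: `COC(=O)Cc1cc[n:1][c:3]([N:4]=[N+:5]=[N-:6])c1>>COC(=O)Cc1cc[n:1]2[c:3](c1)[n:4][n:5][n:6]2`. N1 and N6 are the two ends that meet: the new N1-N6 bond forms. The product carries a five-membered ring fused to the six-membered pyridine ring.

The step drawn here, read from left to right, is an azide-tetrazole ring closure.

The forecaster pictured the lone pair on N1 attacking N6 in a bending azide chain. It reasoned that bending the linear azide would be the main cost of the climb. The forecaster judged that N1 and N6 could come close with little effort once the azide turned to the N1 side. The ester-bearing methylene was thought to pull only weakly on N1 and to nudge the barrier up a little. The forecaster reasoned that the new sigma bond and the new ring should outweigh what the azide gives up. It expected the closed form to be the more stable side, and it thought the ester group would trim that only slightly.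

For the climb itself, barriers are counted from the reactant at its lowest located minimum; unless something else is named they are given in electronic energy, in the gas phase, at ωB97M-V/def2-TZVP//B3LYP-D3(BJ)/def2-SVP. The calculation gives a 20.0 kcal/mol barrier in electronic energy above the reactant at its lowest located minimum at ωB97M-V/def2-TZVP//B3LYP-D3(BJ)/def2-SVP in the gas phase. The blind forecast of 22.0 kcal/mol for the barrier in electronic energy above the reactant at its lowest located minimum at ωB97M-V/def2-TZVP//B3LYP-D3(BJ)/def2-SVP in the gas phase lies 2.0 kcal/mol over the calculated value and counts as a hit.

Now the kinds of energy, one at a time. Zero-point energy is the energy that the vibrations of a molecule keep even in their lowest state. With that term included, the saddle point comes out at a 19.5 kcal/mol barrier in electronic energy with zero-point energy above the reactant at its lowest located minimum at ωB97M-V/def2-TZVP//B3LYP-D3(BJ)/def2-SVP in the gas phase. Enthalpy comes next, with an 18.8 kcal/mol barrier in enthalpy above the reactant at its lowest located minimum at ωB97M-V/def2-TZVP//B3LYP-D3(BJ)/def2-SVP in the gas phase. Free energy brings a 20.4 kcal/mol barrier in free energy (harmonic, 1 atm) above the reactant at its lowest located minimum at ωB97M-V/def2-TZVP//B3LYP-D3(BJ)/def2-SVP in the gas phase. Another treatment of the low vibrations brings a 20.2 kcal/mol barrier in free energy (low modes after Grimme, 1 atm) above the reactant at its lowest located minimum at ωB97M-V/def2-TZVP//B3LYP-D3(BJ)/def2-SVP in the gas phase. A change of standard state gives a 20.4 kcal/mol barrier in free energy (harmonic, 1 M) above the reactant at its lowest located minimum at ωB97M-V/def2-TZVP//B3LYP-D3(BJ)/def2-SVP in the gas phase. Its counterpart for the low vibrations is a 20.2 kcal/mol barrier in free energy (low modes after Grimme, 1 M) above the reactant at its lowest located minimum at ωB97M-V/def2-TZVP//B3LYP-D3(BJ)/def2-SVP in the gas phase.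

Next, the same structures under other functionals. On the geometries optimised at B3LYP-D3(BJ)/def2-SVP, the saddle point's and those of the minima on both sides, the barrier in electronic energy above the reactant at its lowest located minimum in the gas phase comes to 20.2 kcal/mol at B3LYP-D3(BJ)/def2-SVP, 18.1 kcal/mol at B3LYP/6-31G(d), 23.5 kcal/mol at M06-2X/def2-TZVP, 21.5 kcal/mol at ωB97X-D/def2-SVP and 20.0 kcal/mol at ωB97M-V/def2-TZVP. Taken one at a time, in electronic energy in the gas phase, the change from B3LYP-D3(BJ)/def2-SVP to B3LYP/6-31G(d)//B3LYP-D3(BJ)/def2-SVP lowers the barrier, counted from the reactant at its lowest located minimum, by 2.1 kcal/mol. Next, in electronic energy in the gas phase, the change from B3LYP-D3(BJ)/def2-SVP to M06-2X/def2-TZVP//B3LYP-D3(BJ)/def2-SVP raises the barrier, counted from the reactant at its lowest located minimum, by 3.2 kcal/mol. Last of these, in electronic energy in the gas phase, the change from B3LYP-D3(BJ)/def2-SVP to ωB97X-D/def2-SVP//B3LYP-D3(BJ)/def2-SVP raises the barrier, counted from the reactant at its lowest located minimum, by 1.3 kcal/mol.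

Solvent models come at the end of this list, two media with two models each. Going from the gas phase to a conductor-like polarizable continuum model of acetonitrile at B3LYP-D3(BJ)/def2-SVP, in electronic energy, lowers the barrier, counted from the reactant at its lowest located minimum, by 1.3 kcal/mol, and going from the gas phase to the SMD (solvation model based on density) continuum model of acetonitrile at B3LYP-D3(BJ)/def2-SVP, in electronic energy, lowers the barrier, counted from the reactant at its lowest located minimum, by 2.1 kcal/mol. Going from the gas phase to a conductor-like polarizable continuum model of toluene at B3LYP-D3(BJ)/def2-SVP, in electronic energy, moves the barrier, counted from the reactant at its lowest located minimum, by 0.7 kcal/mol, which counts as about the same, and going from the gas phase to the SMD (solvation model based on density) continuum model of toluene at B3LYP-D3(BJ)/def2-SVP, in electronic energy, lowers the barrier, counted from the reactant at its lowest located minimum, by 1.3 kcal/mol.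

Now where the step leads. The path ends with a reaction energy of -4.9 kcal/mol in electronic energy between the minima at the two ends of the path at ωB97M-V/def2-TZVP//B3LYP-D3(BJ)/def2-SVP in the gas phase. The calculation also has a reaction energy of -4.7 kcal/mol in electronic energy between the separate, relaxed molecules of the two sides at ωB97M-V/def2-TZVP//B3LYP-D3(BJ)/def2-SVP in the gas phase. Beside these stands a reaction energy of 0.7 kcal/mol in electronic energy between the minima at the two ends of the path at B3LYP-D3(BJ)/def2-SVP in the gas phase. The blind forecast of -5.0 kcal/mol for the reaction energy in electronic energy between the separate, relaxed molecules of the two sides at ωB97M-V/def2-TZVP//B3LYP-D3(BJ)/def2-SVP in the gas phase lies 0.3 kcal/mol under the calculated value and counts as a hit.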